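In `C[C:4](O)=[O:1].C/[CH:3]=[CH:7]/N>>C[C@@:4]1(O)[O:1][C@@H:7](N)[C@@H:3]1C`, a methyl group and a hydroxyl group sit on the carbonyl carbon C4 of acetic acid, while a methyl group sits on C3 of the enamine and an amino group sits on C7. The class of this step gathers steps that start from two molecules, drawn from a public data set and recomputed alike, in each of which, as here, a carbon-carbon bond forms, a carbon-oxygen bond forms, a carbon-carbon double bond becomes a single bond and a carbon-oxygen double bond becomes a single bond. For the class it counts which bonds change and which of them share an atom, nothing else in the molecules; no member has more than 10 non-hydrogen atoms. Acetic acid reacts through its carbon-oxygen double bond C4-O1, and the enamine reacts through its carbon-carbon double bond C7-C3, across which the methyl group and the amino group stand trans as drawn. C4-O1 drops to a single bond, and C7-C3 drops to a single bond. Two new bonds join the molecules: C4-C3 forms between the carbonyl carbon and the alkene carbon bearing the methyl group, and O1-C7 forms between the carbonyl oxygen and the alkene carbon bearing the amino group. At the saddle point, C4, O1, C7 and C3 form a ring of four atoms. The product `C[C@H:3]1[C@H:7](N)[O:1][C@@:4]1(C)O` is an oxetane, with a new four-membered ring of one oxygen and three carbons. In it, O1 links C4 to C7; C4 bears the methyl and hydroxyl groups, C7 the amino group and one hydrogen, and C3 the methyl group and one hydrogen. Counted from the separated molecules: electronic energies, gas phase, geometries from B3LYP-D3(BJ)/def2-SVP throughout. From B3LYP-D3(BJ)/def2-SVP to ωB97M-V/def2-TZVP this step's barrier goes from 38.9 kcal/mol to 39.6 kcal/mol: by +0.7 kcal/mol. For that change the class's median is +1.0 kcal/mol over 193 steps computed alike; eight of ten lie between -0.5 kcal/mol and +3.1 kcal/mol; this step lies inside that span. The class's median move, +1.0 kcal/mol, is smaller than the allowance, so it is the allowance that counts; take the barrier at B3LYP-D3(BJ)/def2-SVP of a next step computed alike and add the median of its class; the barrier at ωB97M-V/def2-TZVP should lie within 2.1 kcal/mol of that: of the steps counted, eight of ten or more bear that out. Taken as it is, this step's barrier at B3LYP-D3(BJ)/def2-SVP misses the one at ωB97M-V/def2-TZVP by 0.7 kcal/mol; with the median added the sum reads 39.9 kcal/mol and misses by 0.3 kcal/mol: within the allowance. This step belongs to the 193 steps counted.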